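`CC(C)[BH-:4](C(C)C)[N+:9](C)=[CH2:5]`

At the reactant end of the path the whole system is one neutral molecule, with every atom of the reaction already in place. B4 carries two isopropyl groups and the hydrogen H4, and it is also bonded to N9, giving boron four neighbours and a formal negative charge. N9 carries a methyl group and is doubly bonded to C5, a methylene end, and it bears the formal positive charge. The reaction as drawn is `CC(C)[BH-:4](C(C)C)[N+:9](C)=[CH2:5]>>CC(C)[B:4](C(C)C)[N:9](C)[CH3:5]`. As drawn, from left to right, this step is a hydride shift from boron to carbon in the Lewis adduct of a borane and an imine. The step starts from the Lewis adduct of the borane and the imine, and the B-N bond stays; the saddle point and the path are computed here for that adduct alone, in the gas phase.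

Reading the two sides against each other, H4 leaves B4 and goes to C5: H4-C5 forms and B4-H4 breaks. C5-N9 drops to a single bond. On the right-hand side, B4 has three neighbours, namely two isopropyl carbons and N9, and C5 has become a methyl group, so N9 carries two methyl groups. Neither B4 nor N9 bears a formal charge there. B4-N9 is drawn as a single bond on both sides. Only H4 changes its partner, and the two isopropyl groups appear unaltered on both sides of the arrow. The drawing fixes which atoms are involved and leaves open how high the path climbs and where on it the saddle point stands.

Two conventions apply to all that comes next. Unless the sentence names something else, read every energy as electronic energy at B3LYP-D3(BJ)/def2-SVP in the gas phase and every barrier as measured from the minimum at the reactant end of the path. By bond order is meant the Wiberg bond order in the IAO basis, by charge the IAO charge.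

Where does the transition state lie? 26% of the stretch of the path in which the bonds change lies before the transition state. And counted by bond order? The two forming and breaking bonds have made 18% of their change in bond order at the transition state, on average: by that measure (under 40% early, over 60% late) it is early; where it lies on the way, in per cent of the stretch, is another measure. Turning to H4-C5 and B4-H4 at the saddle point, once 26% of the stretch of the path in which the bonds change lies behind, the electronic energy at B3LYP-D3(BJ)/def2-SVP in the gas phase has come to 28.5 kcal/mol above the minimum at the reactant end of the path; H4-C5 measures 1.88 Å (bond order 0.13), B4-H4 measures 1.27 Å (0.74).

How high is the barrier that H4 has to pass on its way to C5? The calculation finds a barrier that comes to 28.5 kcal/mol above the minimum at the reactant end of the path, in electronic energy at B3LYP-D3(BJ)/def2-SVP in the gas phase. Beside it stands a barrier that comes to 28.1 kcal/mol above the minimum at the reactant end of the path, in electronic energy at ωB97M-V/def2-TZVP//B3LYP-D3(BJ)/def2-SVP in the gas phase.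

Along the path the bonds change in one stage. On the other side of the saddle point, H4-C5 and B4-H4 come up again, and once 75% of the stretch of the path in which the bonds change lies behind, the electronic energy at B3LYP-D3(BJ)/def2-SVP in the gas phase has come to 7.0 kcal/mol above the minimum at the reactant end of the path; H4-C5 measures 1.15 Å (bond order 0.78), B4-H4 measures 1.70 Å (0.13). At 75% of that stretch the path is not yet at its end: the energy there lies 37.8 kcal/mol above the minimum at the product end of the path. For the step as a whole, the calculation gives a -30.8 kcal/mol reaction energy between the minima at the two ends of the path, in electronic energy at B3LYP-D3(BJ)/def2-SVP in the gas phase.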